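`N#[C:2][c:4]1[n:6]cc[nH:9]1`

Three atoms carry the change at the saddle point: C2, C4 and N9 form the ring in which the cyano carbon passes from one neighbour to the next. In the reactant `N#[C:2][c:4]1[n:6]cc[nH:9]1` the cyano group hangs by C2 on the ring carbon C4, which stands between N6 and the nitrogen N9 that bears a hydrogen. In the product `N#[C:2][NH:9]C=C[N+:6]#[C-:4]` the five-membered ring is open. C2-N9 forms, C2-C4 breaks and C4-N9 breaks. C4 is then bonded to N6 alone, drawn with a formal negative charge on C4 and a formal positive charge on N6, while N9 keeps its hydrogen and now bears the cyano group.

The stationary points of this step were located at B3LYP-D3(BJ)/def2-SVP, and the other levels are single points on those structures. Two questions are open. How high is the barrier of this shift with ring opening? How much does that number move from one level to the next?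

On conventions, what follows is electronic energy at B3LYP-D3(BJ)/def2-SVP in the gas phase wherever nothing else is named, with each barrier counted from the minimum at the reactant end of the path. For the step as optimised the calculation gives a barrier of 95.4 kcal/mol in electronic energy above the minimum at the reactant end of the path at B3LYP-D3(BJ)/def2-SVP in the gas phase. With the same functional and basis set, taken by name without the dispersion term, it gives a barrier of 96.5 kcal/mol in electronic energy above the minimum at the reactant end of the path at B3LYP/def2-SVP//B3LYP-D3(BJ)/def2-SVP in the gas phase. The second functional gives a barrier of 102.0 kcal/mol in electronic energy above the minimum at the reactant end of the path at M06-2X/def2-TZVP//B3LYP-D3(BJ)/def2-SVP in the gas phase. The third gives a barrier of 101.3 kcal/mol in electronic energy above the minimum at the reactant end of the path at ωB97M-V/def2-TZVP//B3LYP-D3(BJ)/def2-SVP in the gas phase.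

The reaction energies are a separate matter. At the geometry's own level the calculation gives a reaction energy of 48.7 kcal/mol in electronic energy between the minima at the two ends of the path at B3LYP-D3(BJ)/def2-SVP in the gas phase. The next level in the same order gives a reaction energy of 49.0 kcal/mol in electronic energy between the minima at the two ends of the path at B3LYP/def2-SVP//B3LYP-D3(BJ)/def2-SVP in the gas phase. Then comes a reaction energy of 47.2 kcal/mol in electronic energy between the minima at the two ends of the path at M06-2X/def2-TZVP//B3LYP-D3(BJ)/def2-SVP in the gas phase. The series closes with a reaction energy of 49.0 kcal/mol in electronic energy between the minima at the two ends of the path at ωB97M-V/def2-TZVP//B3LYP-D3(BJ)/def2-SVP in the gas phase.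

There remain the shifts of the barrier against the level of the optimisation, for this one saddle point. According to the calculation, going from B3LYP-D3(BJ)/def2-SVP to B3LYP/def2-SVP//B3LYP-D3(BJ)/def2-SVP, in electronic energy in the gas phase, raises the barrier, counted from the minimum at the reactant end of the path, by 1.1 kcal/mol. For the second functional, going from B3LYP-D3(BJ)/def2-SVP to M06-2X/def2-TZVP//B3LYP-D3(BJ)/def2-SVP, in electronic energy in the gas phase, raises the barrier, counted from the minimum at the reactant end of the path, by 6.7 kcal/mol. For the third, going from B3LYP-D3(BJ)/def2-SVP to ωB97M-V/def2-TZVP//B3LYP-D3(BJ)/def2-SVP, in electronic energy in the gas phase, raises the barrier, counted from the minimum at the reactant end of the path, by 6.0 kcal/mol.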